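The reaction as drawn is `FCC1(CF)Oc2c(cc(C#N)cc2)[C@H]([C@@H]1[OH:5])N1CCCCC1=O.C1CCCN1c1cc[n+:1]([C:9](=O)C(C)C)cc1.[O-:4]C(C(C)C)=O>>N1([C@H]2[C@@H](C(CF)(Oc3c2cc(cc3)C#N)CF)[O:5][C:9](=O)C(C)C)C(=O)CCCC1.[OH:4]C(C(C)C)=O.c1(N2CCCC2)cc[n:1]cc1`. The substrate has a six-membered ring holding one oxygen, fused to a benzene ring that carries a cyano group.

Its hydroxyl group is O5 with H5. In the isobutyryl pyrrolidinopyridinium, C9 is the carbonyl carbon of the isobutyryl group, bonded to the ring nitrogen N1, which carries the positive formal charge. The isobutyrate carries its negative charge on O4. On the right, O5 bears the isobutyryl group as an ester, O4 bears the former H5 in isobutyric acid, and N1 is a neutral pyridine nitrogen. O5-C9 forms and H5-O4 forms, while C9-N1 breaks and O5-H5 breaks. The drawing shows an acyl transfer from an acyl pyridinium ion to an alcohol, with a carboxylate taking the proton.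

How high should the barrier be? The forecaster saw the drawings, the bonds that change, the method and what was asked, and no number. In the gas phase the forecaster pictured a tight ion pair, with the isobutyrate near the charged ring and the acyl group. It reasoned that this arrangement would be preorganised and that no separation cost would enter the barrier. Collapse of the two ions to neutral products should favour a low barrier. Against this, the branched isopropyl group on the acyl carbon should hinder attack, and the substituted carbons around the hydroxyl carbon should do the same. The pyrrolidine should be electron-donating and should make the acyl pyridinium ion a less eager electrophile. The forecaster judged that the ion pair minimum would be strongly stabilised.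

What lengths should the transition state show? The forecaster reasoned that carboxylate was a much stronger base than the alcohol in the gas phase. It expected the proton to be largely delivered to O4, with H5-O4 nearly formed. It expected C9-N1 to be clearly elongated but not fully broken, since the pyridine should be a good leaving group once the tetrahedral centre forms.

The source of energies and geometries is a neural network potential named OrbMol v2. The potential was built to copy ωB97M-V with def2-TZVPD. Every electronic energy holds a correction from a small network taught on similar steps at the potential's target DFT level. The zero is the minimum at the start of the path, with gas-phase electronic energy; at the start of the path the molecules form a single complex.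

How large is the barrier, then? The computation shows a 9.6 kcal/mol barrier. The blind forecast of 13.0 kcal/mol for the barrier turned out 3.4 kcal/mol too high. The step as a whole carries a -17.3 kcal/mol reaction energy, from the first minimum to the last, with the products together as one complex. Just one starting arrangement and conformer of the partners was followed.

Where does H5 stand at the saddle point? GFN2-xTB supplied the Wiberg bond orders. The two reference lengths are an O5-H5 distance of 1.00 Å at the reactant end of the path and an H5-O4 distance of 0.97 Å at the end of the path. The computed geometry shows O5-H5 measuring 1.24 Å at the saddle point, beside an H5-O4 length of 1.19 Å at the saddle. The guess of 1.08 Å for H5-O4 came out 0.11 Å too short. With these lengths go an O5-H5 bond order of 0.35 and an H5-O4 bond order of 0.47.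

And the contact between O5 and C9? The reference length for this pair is an O5-C9 distance of 1.36 Å at the product end of the path. Against that stands an O5-C9 distance of 2.05 Å at the saddle point, with an O5-C9 bond order of 0.27.

How long is C9-N1 in the transition structure? The reference here is a C9-N1 distance of 1.45 Å at the reactant end. The computed structure shows a C9-N1 bond order of 0.85 in the transition state and a C9-N1 distance of 1.52 Å in the transition structure. The guess of 1.80 Å for C9-N1 was 0.28 Å too long. The electronic energies include no zero-point energy, while a hydrogen moves in this step. At the end of this path the pyridine has left the carbon; a shallow tetrahedral adduct on the way is not ruled out at the reference level.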